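`CO[C:8]1=[CH:7][C:6](=O)[C@H:5]1Cl`

Which bonds have to be made and broken across C5, C6, C7 and C8? You can read that off the drawing: `CO[C:8]1=[CH:7][C:6](=O)[C@H:5]1Cl>>CO/[C:8]([CH:7]=[C:6]=O)=[CH:5]\Cl`. As drawn, from left to right, this step is an electrocyclic ring opening of a cyclobutenone to a vinylketene.

What are you looking at on the left? A four-membered ring of C5, C6, C7 and C8, with the ketone oxygen on C6 and a double bond between C7 and C8. C8 bears the methoxy group, C7 one hydrogen, and C5 a chlorine and a hydrogen. What breaks? C6-C5 breaks, and the ring opens there. What happens to the other bonds? C6-C7 rises to a double bond, C8-C5 rises to a double bond, and C7-C8 drops to a single bond. What do you have on the right? An open chain running from the oxygen through C6, C7 and C8 to C5, with the chlorine at the C5 end.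

A solvent model enters by single points alone, on the geometries optimised in the gas phase; barriers are heights above the reactant at its lowest located minimum; one level serves throughout, B3LYP-D3(BJ)/def2-SVP, and the energies are electronic. In the gas phase this step's barrier is 22.1 kcal/mol; in a conductor-like polarizable continuum model of acetonitrile it is 24.1 kcal/mol: the change of medium shifts the barrier by +2.0 kcal/mol. Among the steps counted for the class, 919 in all, the shift of the barrier has +1.4 kcal/mol as its median and +0.4 kcal/mol to +2.1 kcal/mol as the span of eight in ten; this step belongs to those counted and lies within that span. If a further step of this class is in question, add 1.4 kcal/mol to its barrier in the gas phase to estimate the one in the conductor-like model of acetonitrile; that estimate has a margin of 1.0 kcal/mol, the span's greatest distance from the median; no error of a continuum model is in that margin, only the spread of the shift; more than half of the median shift is margin here (1.0 kcal/mol of 1.4 kcal/mol): the direction carries to a further step, the size much less so. For the step at hand, 22.1 kcal/mol plus 1.4 kcal/mol gives 23.5 kcal/mol, and the calculation in the conductor-like model of acetonitrile has 24.1 kcal/mol, so that 0.6 kcal/mol lies between the two, inside the margin; with nothing added the gap would be 2.0 kcal/mol.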